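What has to be broken and what has to be made when `C[C@H:4]1[CH:3]=[C:8](c2ccccc2F)[CH2:5][C:9](=O)[O:7]1>>C/[CH:4]=[CH:3]\[C:8](c1ccccc1F)=[CH2:5].O=[C:9]=[O:7]` is read from left to right?

The bonds to break are two, C5-C9 and C4-O7, and the new bonding on the product side lies between atoms already joined.

As drawn, from left to right, this step is a retro-hetero-Diels-Alder loss of carbon dioxide from a 3,6-dihydro-2-pyranone to a diene.

Take the left side first. The reactant is a cyclic ester, a six-membered ring holding one oxygen. Start at the ring oxygen O7. The next atom is the carbonyl carbon C9, which bears the second oxygen outside the ring. Then comes C5, a methylene, and then C8, joined by a double bond to C3. C4 closes the ring back to O7. C8 carries a phenyl ring with fluorine on the carbon next to the point of attachment. C3 has one hydrogen. C4 has one hydrogen and a methyl group, and it is the stereocentre of the reactant.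

The right side holds two molecules. One is the diene, where C5-C8 rises to a double bond, C8-C3 drops to a single bond and C3-C4 rises to a double bond. In this diene, C5 is a terminal methylene, and the methyl group on C4 stands cis to C8 across C3-C4. The other molecule is carbon dioxide, made up of C9, O7 and the carbonyl oxygen, and here O7-C9 rises to a double bond.

The comparison is of electronic energies in the gas phase; by reaction energy is meant the difference between the separate, relaxed molecules of the two sides; the two levels differ in how the energy is computed, not in the structures: the geometries are those of B3LYP-D3(BJ)/def2-SVP.

From B3LYP-D3(BJ)/def2-SVP to B3LYP-D3(BJ)/def2-TZVP this step's reaction energy goes from 6.8 kcal/mol to 0.7 kcal/mol: a shift of -6.1 kcal/mol.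

Within the class, over 492 counted steps, shifts run from -7.1 kcal/mol to -5.9 kcal/mol in eight cases of ten, with a median of -6.4 kcal/mol; this step is among those counted and lies inside that span.

For a further step of this class, the estimate of the reaction energy at B3LYP-D3(BJ)/def2-TZVP is the value at B3LYP-D3(BJ)/def2-SVP less 6.4 kcal/mol, with a margin of 0.7 kcal/mol, as far as that span reaches from the median; the margin tells how well the one level can stand in for the other in this class, not how accurate either is.

On this step: 6.8 kcal/mol less 6.4 kcal/mol gives 0.4 kcal/mol; the value computed at B3LYP-D3(BJ)/def2-TZVP is 0.7 kcal/mol, a gap of 0.3 kcal/mol, inside the margin.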